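Start with what the drawings allow. Both reactants are five-membered rings, `CC(=O)[C:2]1=[C:4](C(C)(C)C)[O:5][C:3](=[O:6])[C:1]1=[O:7]` for the acetyl member and `CC(C)(C)[C:4]1=[C:2](c2cccnc2)[C:1](=[O:7])[C:3](=[O:6])[O:5]1` for the 3-pyridyl member. C4 carries a tert-butyl group, C1 and C3 are carbonyl carbons, and O5 links C3 to C4. The one difference is the group on C2: an acetyl group in one, a 3-pyridyl ring in the other. What must happen can be read from the products: O5-C3 breaks, C3-C1 breaks, and C3 leaves with O6 as carbon monoxide. C1-C2 rises to a double bond, C2-C4 drops to a single bond, O5-C4 rises to a double bond and C3-O6 rises to a triple bond. So the varied group stands on neither breaking bond: it sits on C2, next to C1, which loses C3.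

What should a group in that position do? The forecaster reasoned that ketene character would develop at C2 and C1 in the transition state. The forecaster argued that an acceptor on C2 would stabilise this ketene. The forecaster judged the acetyl group a strong acceptor that could sit nearly coplanar with the forming ketene. It expected that group to stabilise the open transition state more than the reactant ring. The 3-pyridyl ring was thought to be a weaker acceptor forced out of plane, so it should do less for the transition state. The forecaster concluded that the acetyl member would have the lower barrier, and it guessed how wide the gap would be.

Unless something else is named, an energy here is an electronic energy at ωB97M-V/def2-TZVP on geometries from B3LYP-D3(BJ)/def2-SVP in the gas phase, and a barrier is counted from the reactant at its lowest located minimum. The blind forecast that the acetyl member would have the lower barrier holds: the barrier in electronic energy above the reactant at its lowest located minimum at ωB97M-V/def2-TZVP//B3LYP-D3(BJ)/def2-SVP in the gas phase for the 3-pyridyl member, 33.6 kcal/mol, is higher than that for the acetyl member, 31.7 kcal/mol. As to the size of the gap, the blind forecast of 2.0 kcal/mol for the gap by which the acetyl member would lie below the other, both barriers taken in electronic energy above the reactant at its lowest located minimum at ωB97M-V/def2-TZVP//B3LYP-D3(BJ)/def2-SVP in the gas phase, came out 0.1 kcal/mol too large, which counts as a hit. Member against member, the barrier in electronic energy above the reactant at its lowest located minimum at ωB97M-V/def2-TZVP//B3LYP-D3(BJ)/def2-SVP in the gas phase of the 3-pyridyl member lies 1.9 kcal/mol above that of the acetyl member.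

A gap in barriers says nothing yet about the transition states themselves. What has to be known there is how far O5-C3 and C3-C1 have come, and what charge sits on the atoms they join. Bond orders are Wiberg bond orders in the IAO basis and charges are IAO charges, at B3LYP-D3(BJ)/def2-SVP. Set side by side, the two members are about the same in the share of its change in bond order that O5-C3 has made, the share of its change in bond order that C3-C1 has made, the charge on O5, the charge on C3 and the charge on C1, all at the transition state. Inside one transition state the two breaking bonds can also be compared: O5-C3 is further along than C3-C1 at the transition state of the acetyl member.

And where on the path does the saddle point sit? The transition state is late in both members.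

Where does the step end, with the ketene and carbon monoxide apart? The reaction energy in electronic energy between the separate, relaxed molecules of the two sides at ωB97M-V/def2-TZVP//B3LYP-D3(BJ)/def2-SVP in the gas phase for the 3-pyridyl member, 16.2 kcal/mol, is higher than that for the acetyl member, 12.4 kcal/mol.

One check remains: what do the two barriers look like at the level that supplied the geometries? The barrier in electronic energy above the reactant at its lowest located minimum at B3LYP-D3(BJ)/def2-SVP in the gas phase for the acetyl member, 33.2 kcal/mol, and that for the 3-pyridyl member, 34.2 kcal/mol, are about the same.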